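`C/[N+:4]([O-:1])=[CH:9]/c1ccc(F)cc1.N#C[C:7]#[C:3]C#N`

Two bonds have to be made in this step, C9-C7 and O1-C3, and no bond breaks. In `C/[N+:4]([O-:1])=[CH:9]/c1ccc(F)cc1`, C9 carries the fluorophenyl group and a double bond to N4, and N4 also bears a methyl group and O1. In `N#C[C:7]#[C:3]C#N`, C7 and C3 are joined by a triple bond, and each of these two carbons carries a cyano group. C9-N4 drops to a single bond. C7-C3 drops to a double bond. The product is `C[N:4]1[O:1][C:3](C#N)=[C:7](C#N)[C@@H:9]1c1ccc(F)cc1`, whose ring holds five atoms: N4, O1, C3, C7 and C9.

At the saddle point of this step the reacting atoms form a ring of five atoms. That saddle point and the minima on both sides were optimised at B3LYP-D3(BJ)/def2-SVP in the gas phase. Every other level here is a single point on those structures. How high is the barrier at each level? How large is the reaction energy at each level? And by how much does a barrier from a single point differ from the one at the level of the optimisation?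

Unless something else is named, an energy here is an electronic energy at B3LYP-D3(BJ)/def2-SVP in the gas phase, and a barrier is counted from the separated molecules. The optimised structures give this step a barrier of 3.4 kcal/mol in electronic energy above the separated molecules at B3LYP-D3(BJ)/def2-SVP in the gas phase. The single points begin with a barrier of 2.3 kcal/mol in electronic energy above the separated molecules at B3LYP-D3(BJ)/6-31G(d)//B3LYP-D3(BJ)/def2-SVP in the gas phase. Next in line comes a barrier of 7.4 kcal/mol in electronic energy above the separated molecules at M06-2X/def2-TZVP//B3LYP-D3(BJ)/def2-SVP in the gas phase. The remaining level gives a barrier of 5.3 kcal/mol in electronic energy above the separated molecules at ωB97M-V/def2-TZVP//B3LYP-D3(BJ)/def2-SVP in the gas phase.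

Now the other end of the step, where `CN1OC(C#N)=C(C#N)[C@@H]1c1ccc(F)cc1` stands against its two reactants. The optimised structures give a reaction energy of -41.9 kcal/mol in electronic energy between the separate, relaxed molecules of the two sides at B3LYP-D3(BJ)/def2-SVP in the gas phase. The first single point yields a reaction energy of -43.4 kcal/mol in electronic energy between the separate, relaxed molecules of the two sides at B3LYP-D3(BJ)/6-31G(d)//B3LYP-D3(BJ)/def2-SVP in the gas phase. The second brings a reaction energy of -44.4 kcal/mol in electronic energy between the separate, relaxed molecules of the two sides at M06-2X/def2-TZVP//B3LYP-D3(BJ)/def2-SVP in the gas phase. The third yields a reaction energy of -49.3 kcal/mol in electronic energy between the separate, relaxed molecules of the two sides at ωB97M-V/def2-TZVP//B3LYP-D3(BJ)/def2-SVP in the gas phase.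

That leaves the distance between the barriers of the single points and the barrier at the level of the optimisation, taken in the same order of levels. For the second single point, in electronic energy in the gas phase, the change from B3LYP-D3(BJ)/def2-SVP to M06-2X/def2-TZVP//B3LYP-D3(BJ)/def2-SVP raises the barrier, counted from the separated molecules, by 4.1 kcal/mol. For the third, in electronic energy in the gas phase, the change from B3LYP-D3(BJ)/def2-SVP to ωB97M-V/def2-TZVP//B3LYP-D3(BJ)/def2-SVP raises the barrier, counted from the separated molecules, by 2.0 kcal/mol.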